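Which bonds have to be made and broken, label by label, in `C[C@H:6](Br)[C:9](=[O:8])[CH:1]=[N+:2]=[N-:3]>>C[C@H:6](Br)[CH:1]=[C:9]=[O:8].[N:2]#[N:3]`?

The step drawn here, read from left to right, is a Wolff rearrangement.

One bond forms and two break. C6-C1 is the new bond. C6-C9 breaks, and C1-N2 breaks. Two further bonds change their drawn order in the same step: C9-C1 rises to a double bond, and N2-N3 rises to a triple bond.

What does the reactant bring to these atoms? `C[C@H:6](Br)[C:9](=[O:8])[CH:1]=[N+:2]=[N-:3]` is a diazo ketone, an open chain of four carbons, neutral overall. C9 is the carbonyl carbon: it bears O8 and stands between C6 and C1. C1 bears one hydrogen and the diazo group, drawn with C1 doubly bonded to N2 and N2 doubly bonded to N3. The formal charges are plus on N2 and minus on N3.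

What sits at C6? It carries a methyl group, a bromine atom and one hydrogen, with C9 as its fourth substituent, and it is a stereocentre. No bond to the methyl group, the bromine or that hydrogen changes.

What comes out? Two molecules. `C[C@H:6](Br)[CH:1]=[C:9]=[O:8]` is a ketene: C1, C9 and O8 make a cumulated chain, and C9 bears nothing beyond C1 and O8. C1 now bears C6 and its hydrogen, and no nitrogen. C6 is still a stereocentre, written with the same sense, with C1 standing where C9 stood. `[N:2]#[N:3]` is dinitrogen, made of N2 and N3, and no formal charge remains on either product.

In this class one molecule passes through the saddle point; level, geometries and harmonic frequencies: B3LYP-D3(BJ)/def2-SVP; an ideal gas, 298.15 K, 1 atm; barriers count from the reactant at its lowest located minimum.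

Added here are the changes in zero-point energy and thermal enthalpy and the entropy term, which is minus the temperature times the change in entropy.

45.4 kcal/mol in electronic energy, 40.4 kcal/mol in free energy: a correction of -5.0 kcal/mol.

One molecule keeps its translation and nearly all its rotation: the entropy term alone comes to -2.0 kcal/mol.

104 reactions counted for the class: a median correction of -4.9 kcal/mol, four in five between -5.6 kcal/mol and -3.6 kcal/mol; here it lies inside that range.

Taking 4.9 kcal/mol off the electronic barrier of each of these reactions gave the one in free energy to within 1.3 kcal/mol in at least four cases in five: the margin to keep.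

What the median correction gives here, 40.5 kcal/mol, misses the computed 40.4 kcal/mol by 0.1 kcal/mol: inside the margin. With the geometries unchanged, a better level, ωB97M-V/def2-TZVP, gives this step an electronic barrier of 35.2 kcal/mol.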